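`CCC(=O)c1cc[c:2]([O:7]/[C:9](C(F)(F)F)=[N:1]/C)cc1`

A bond between C2 and N1 has to be made and the bond between C2 and O7 has to be broken in the reaction as drawn: `CCC(=O)c1cc[c:2]([O:7]/[C:9](C(F)(F)F)=[N:1]/C)cc1>>CCC(=O)c1cc[c:2]([N:1](C)[C:9](C(F)(F)F)=[O:7])cc1`. The step drawn here, read from left to right, is a Chapman rearrangement.

The reactant is an aryl imidate. Its six-membered carbon ring carries two substituents on opposite ring positions. C2 bears O7, and the ring carbon across from C2 bears a propanoyl group, a ketone carbonyl with an ethyl group attached. Two ring carbons lie on each side between these two positions, and each of them carries a hydrogen. O7 is a bridging oxygen, singly bonded to C2 and to C9. C9 bears a trifluoromethyl group, holds O7 by a single bond and holds N1 by a double bond. N1 carries one methyl group and has no bond to the ring. The four reacting atoms thus make an open chain in the reactant, running C2, O7, C9, N1, with C2 and N1 at its two ends. None of the four bears a hydrogen.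

C2-N1 forms and C2-O7 breaks, so the ring carbon C2 exchanges its oxygen for a nitrogen. O7-C9 rises to a double bond, and C9-N1 drops to a single bond. The bonds of the propanoyl, trifluoromethyl and methyl groups are the same on both sides of the reaction. What is new in the product is a tertiary amide: N1 now bears three carbons, namely C2, C9 and the methyl carbon, and O7 is a carbonyl oxygen bonded to C9 alone.

Electronic energies in the gas phase, barriers from the reactant at its lowest located minimum; both levels on geometries from B3LYP-D3(BJ)/def2-SVP. This step's barrier is 44.7 kcal/mol at M06-2X/def2-TZVP and 41.1 kcal/mol at ωB97M-V/def2-TZVP: it moves by -3.6 kcal/mol. Its class, 102 steps computed alike, has a median of -3.0 kcal/mol for that change, with eight of ten from -3.7 kcal/mol to -2.7 kcal/mol: this step lies inside that span. The barrier at M06-2X/def2-TZVP with the class's median added came within 0.7 kcal/mol of the barrier at ωB97M-V/def2-TZVP in eight of ten or more of these steps: allow for as much on a next step of the class. On this step itself 44.7 kcal/mol with the median added gives 41.7 kcal/mol, 0.6 kcal/mol from the 41.1 kcal/mol at ωB97M-V/def2-TZVP: within that allowance.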